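Let us look at which groups sit on the reacting atoms in `COC(=O)[N-:1][N+:5](C)=[CH2:6].Fc1cccc([C:3]#[CH:8])c1>>COC(=O)[N:1]1[N:5](C)[CH2:6][C:3](c2cccc(F)c2)=[CH:8]1`. On the left, N1 carries the negative formal charge and an ester group. Its neighbour N5 carries the positive charge and a methyl group, and N5 is double-bonded to the methylene carbon C6. In the alkyne, C3 bears the aryl ring, with its fluorine meta to the alkyne, and C8 bears a hydrogen. Reading across the arrow, we see that C6-C3 forms and N1-C8 forms, while C6-N5 drops to a single bond and C3-C8 drops to a double bond. The product on the right holds a five-membered ring.

The step drawn here, read from left to right, is a 1,3-dipolar cycloaddition of an azomethine imine to an alkyne.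

What should we make of the climb, going by the structures alone? The forecaster reasoned that the ester group on N1 should lower the donor orbital of the dipole and raise the barrier slightly. It judged that the dipole should still react readily with a reasonably good partner like an aryl alkyne. For the overall energy, the forecaster argued that trading two pi bonds for two new single bonds should be strongly exothermic. Lost charge separation and lost conjugation between alkyne and ring were mistakenly expected to cost a little against that; in fact, losing charge separation normally favours the product, and the aryl ring stays conjugated with the C3-C8 double bond.

Before we put an energy on the board, we agree on a convention: unless the sentence names something else, read every energy as electronic energy at ωB97M-V/def2-TZVP on geometries from B3LYP-D3(BJ)/def2-SVP in the gas phase and every barrier as measured from the separated molecules. The calculation gives a barrier of 8.8 kcal/mol at ωB97M-V/def2-TZVP//B3LYP-D3(BJ)/def2-SVP in the gas phase, in electronic energy, above the separated molecules. The blind forecast of 16.0 kcal/mol for the barrier in electronic energy above the separated molecules at ωB97M-V/def2-TZVP//B3LYP-D3(BJ)/def2-SVP in the gas phase turned out 7.2 kcal/mol too high.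

Now we walk through the kinds of energy for this same saddle point. Zero-point energy is the vibrational energy that a molecule keeps even in its lowest vibrational state. With that term included, we write a barrier of 9.5 kcal/mol at ωB97M-V/def2-TZVP//B3LYP-D3(BJ)/def2-SVP in the gas phase, in electronic energy with zero-point energy, above the separated molecules. Enthalpy brings a barrier of 9.4 kcal/mol at ωB97M-V/def2-TZVP//B3LYP-D3(BJ)/def2-SVP in the gas phase, in enthalpy, above the separated molecules. Free energy opens a new line on the board with a barrier of 21.5 kcal/mol at ωB97M-V/def2-TZVP//B3LYP-D3(BJ)/def2-SVP in the gas phase, in free energy (harmonic, 1 atm), above the separated molecules. The treatment of the low modes comes next, and there we have a barrier of 23.2 kcal/mol at ωB97M-V/def2-TZVP//B3LYP-D3(BJ)/def2-SVP in the gas phase, in free energy (low modes after Grimme, 1 atm), above the separated molecules. Turning to the other standard state, we note a barrier of 19.6 kcal/mol at ωB97M-V/def2-TZVP//B3LYP-D3(BJ)/def2-SVP in the gas phase, in free energy (harmonic, 1 M), above the separated molecules. Its partner on the board is a barrier of 21.3 kcal/mol at ωB97M-V/def2-TZVP//B3LYP-D3(BJ)/def2-SVP in the gas phase, in free energy (low modes after Grimme, 1 M), above the separated molecules.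

Next we keep the structures and vary the method. With the saddle point and the minima on both sides kept as optimised at B3LYP-D3(BJ)/def2-SVP, the barrier in electronic energy above the separated molecules in the gas phase comes to 5.4 kcal/mol at B3LYP-D3(BJ)/def2-SVP, 10.2 kcal/mol at M06-2X/def2-TZVP, 3.8 kcal/mol at PBE0-D3(BJ)/def2-SVP, 11.1 kcal/mol at ωB97X-D/def2-TZVP and 8.8 kcal/mol at ωB97M-V/def2-TZVP. We then set each of three levels against the level of the geometry, one at a time. For the first, from B3LYP-D3(BJ)/def2-SVP to M06-2X/def2-TZVP//B3LYP-D3(BJ)/def2-SVP the barrier, counted from the separated molecules, rises by 4.8 kcal/mol; both barriers are in electronic energy in the gas phase. For the second, from B3LYP-D3(BJ)/def2-SVP to PBE0-D3(BJ)/def2-SVP//B3LYP-D3(BJ)/def2-SVP the barrier, counted from the separated molecules, falls by 1.6 kcal/mol; both barriers are in electronic energy in the gas phase. For the third, from B3LYP-D3(BJ)/def2-SVP to ωB97X-D/def2-TZVP//B3LYP-D3(BJ)/def2-SVP the barrier, counted from the separated molecules, rises by 5.7 kcal/mol; both barriers are in electronic energy in the gas phase.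

Last, we surround the molecules with a continuum, and we have four such treatments to write down. We begin here: at B3LYP-D3(BJ)/def2-SVP, in electronic energy, a conductor-like polarizable continuum model of toluene in place of the gas phase raises the barrier, counted from the separated molecules, by 1.9 kcal/mol. Then, at B3LYP-D3(BJ)/def2-SVP, in electronic energy, the SMD (solvation model based on density) continuum model of toluene in place of the gas phase raises the barrier, counted from the separated molecules, by 1.1 kcal/mol. The third entry is this: at B3LYP-D3(BJ)/def2-SVP, in electronic energy, a conductor-like polarizable continuum model of acetonitrile in place of the gas phase raises the barrier, counted from the separated molecules, by 3.5 kcal/mol. And to close the list, at B3LYP-D3(BJ)/def2-SVP, in electronic energy, the SMD (solvation model based on density) continuum model of acetonitrile in place of the gas phase raises the barrier, counted from the separated molecules, by 2.6 kcal/mol.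

Where does the step lead? We write down a reaction energy of -57.0 kcal/mol at B3LYP-D3(BJ)/def2-SVP in the gas phase, in electronic energy, between the minima at the two ends of the path. The path has a reaction energy of -56.7 kcal/mol at ωB97M-V/def2-TZVP//B3LYP-D3(BJ)/def2-SVP in the gas phase, in electronic energy, between the minima at the two ends of the path. The step also has a reaction energy of -63.9 kcal/mol at ωB97M-V/def2-TZVP//B3LYP-D3(BJ)/def2-SVP in the gas phase, in electronic energy, between the separate, relaxed molecules of the two sides. The blind forecast of -50.0 kcal/mol for the reaction energy in electronic energy between the separate, relaxed molecules of the two sides at ωB97M-V/def2-TZVP//B3LYP-D3(BJ)/def2-SVP in the gas phase turned out 13.9 kcal/mol too high.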